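I start with the drawing. Here is the step: `[CH:3]#[N+:8][CH2-:9].C[C:7](C)=[CH:4][N+](=O)[O-]>>C[C:7]1(C)[CH2:9][N:8]=[CH:3][C@H:4]1[N+](=O)[O-]`. I read the left partner atom by atom. C3 carries one hydrogen and is triply bonded to N8. N8 sits in the middle and bears the positive charge. C9 is a methylene end, joined to N8, and bears the negative charge. Now the alkene. C7 carries two methyl groups and no hydrogen. C4 carries one hydrogen and the nitro group. C4 and C7 are joined by the double bond.

As drawn, from left to right, this step is a 1,3-dipolar cycloaddition of a nitrile ylide to an alkene.

Next, the bonds. I compare the two sides of the arrow. Two bonds form: C3-C4 and C9-C7. So the end of the partner with the hydrogen goes to the carbon with the nitro group, and the methylene end goes to the carbon with the two methyl groups. C4-C7 drops to a single bond, and C3-N8 drops from a triple to a double bond. The drawn product holds a five-membered ring. I walk round it: C7, C9, N8, C3, C4, then back to C7. C7 now has four carbon neighbours: its two methyl carbons, C9 and C4. The nitro group stays on C4, and C4 is drawn as a stereocentre. N8 and C9 carry no formal charge on the right side.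

That settles what the drawing can tell me. I fix my terms now. For the count, here the level is B3LYP-D3(BJ)/def2-SVP in the gas phase, energies are told in electronic energy and a barrier is measured from the complex of the two partners, save where something else is named. For the bonds, by bond order is meant the Wiberg bond order in the IAO basis, by charge the IAO charge. I go to the reactant end and follow the path.

Where does the transition state lie? The transition state is reached at 33% of the stretch of the path in which the bonds change. The atoms to watch are C3 and C4, and C9 and C7. 33% into the stretch of the path in which the bonds change, the electronic energy at B3LYP-D3(BJ)/def2-SVP in the gas phase stands at 9.9 kcal/mol above the complex of the two partners; C3-C4 is 2.45 Å long (bond order 0.20), C9-C7 is 2.37 Å long (0.27).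

How high is that saddle point? The calculation gives a barrier of 9.9 kcal/mol above the complex of the two partners, in electronic energy at B3LYP-D3(BJ)/def2-SVP in the gas phase. Beside it stands a barrier of 11.1 kcal/mol above the complex of the two partners, in electronic energy at ωB97M-V/def2-TZVP//B3LYP-D3(BJ)/def2-SVP in the gas phase.

How far have the two forming bonds come at the transition state? The two forming bonds have made 24% of their change in bond order at the transition state, on average: by that measure (under 40% early, over 60% late) it is early; where it lies on the way, in per cent of the stretch, is another measure. I note the shape of the path as well. Along the path the bonds change in one stage.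

I go on along the path and keep my eyes on C3-C4 and C9-C7. 77% into the stretch of the path in which the bonds change, the electronic energy at B3LYP-D3(BJ)/def2-SVP in the gas phase stands at 22.0 kcal/mol below the complex of the two partners; C3-C4 is 1.98 Å long (bond order 0.72), C9-C7 is 1.83 Å long (0.84). At 77% of that stretch the path is not yet at its end: the energy there lies 39.0 kcal/mol above the minimum at the product end of the path. In the calculation the step carries a -61.0 kcal/mol reaction energy between the minima at the two ends of the path, in electronic energy at B3LYP-D3(BJ)/def2-SVP in the gas phase. This step's reaction energy is better taken from ωB97M-V/def2-TZVP, which on the same geometries gives -69.9 kcal/mol.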